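`O=[C:8]1[CH2:3][C@@:9](c2ccco2)(C(F)(F)F)[O:6]1`

Let us start with what is drawn on the board. The reactant is a four-membered ring. Going round it we meet a carbonyl carbon, C8, then a methylene carbon, C3, then a quaternary carbon, C9, then the ring oxygen, O6, which closes back onto C8. C9 carries two groups of its own, a furan ring and a trifluoromethyl group. C8 carries its carbonyl oxygen. C3 carries two hydrogens and stands between the carbonyl carbon and C9.

We write the step out in full: `O=[C:8]1[CH2:3][C@@:9](c2ccco2)(C(F)(F)F)[O:6]1>>O=[C:8]=[CH2:3].FC(F)(F)[C:9](c1ccco1)=[O:6]`. On the right stand `[CH2:3]=[C:8]=O`, built from C8 and C3, and `[O:6]=[C:9](c1ccco1)C(F)(F)F`, built from C9 and O6. The step drawn here, read from left to right, is a [2+2] cycloreversion of a beta-lactone to a ketene and a carbonyl compound. Two bonds break, C3-C9 and O6-C8. C3-C8 rises to a double bond, and C9-O6 rises to a double bond. The furan ring and the trifluoromethyl group stay on C9, and the carbonyl oxygen stays on C8.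

Let us hear what a forecaster reasoned from these structures alone. The forecaster reasoned that the two ring bonds would differ electronically. It reasoned that stretching C3-C9 would leave positive charge developing on C9. The lone pairs of O6 and the furan ring should support that charge. The trifluoromethyl group should pull against it, but the forecaster judged the furyl group to be the stronger influence. So C3-C9 should stretch first, and O6-C8 should lag as a strong acyl-oxygen bond. The forecaster expected continuous stretching of both bonds over one saddle point and a path that runs in a single stage. The forecaster also reasoned that the fragmentation would be uphill, since a stable lactone would give way to a reactive ketene. The transition state should then resemble the products and come late. For the height, the forecaster expected the furyl group to pull the barrier down and the cost of cleaving two strong sigma bonds to push it back up. The trifluoromethyl group was thought to add to that cost.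

Now we open the calculation and walk the path from the reactant end. For that walk, what follows is electronic energy at B3LYP-D3(BJ)/def2-SVP in the gas phase wherever nothing else is named, with each barrier counted from the minimum at the reactant end of the path. The bond orders are of Wiberg's kind, in the IAO basis and the charges are IAO charges. Let us keep our eyes on the two ring bonds that break, C3-C9 and O6-C8, on length and bond order alike. In the calculation, 1% into the stretch of the path in which the bonds change, the electronic energy at B3LYP-D3(BJ)/def2-SVP in the gas phase stands at 16.3 kcal/mol above the minimum at the reactant end of the path; C3-C9 is 1.61 Å long (bond order 0.92), O6-C8 is 1.41 Å long (0.95).

Where along this stretch does the top of the climb lie? The transition state lies at 62% of the stretch of the path in which the bonds change. And how high is that top? The climb comes out as a 49.1 kcal/mol barrier in electronic energy above the minimum at the reactant end of the path at B3LYP-D3(BJ)/def2-SVP in the gas phase. Beside it stands a 58.4 kcal/mol barrier in electronic energy above the minimum at the reactant end of the path at ωB97M-V/def2-TZVP//B3LYP-D3(BJ)/def2-SVP in the gas phase. The blind forecast of 43.0 kcal/mol for the barrier in electronic energy above the minimum at the reactant end of the path at B3LYP-D3(BJ)/def2-SVP in the gas phase was 6.1 kcal/mol too low. As for the place of the saddle point on the path, the blind forecast that the transition state would be late does not hold: judged by how far the bond changes have come, the transition state is central.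

Do C3-C9 and O6-C8 change together, or one after the other? C3-C9 reaches half of its change at 47% of the stretch of the path in which the bonds change, and O6-C8 reaches half of its change at 65% of that stretch. At the transition state, C3-C9 is further along than O6-C8. On the sequence of the two bonds, the blind forecast that C3-C9 would change before O6-C8 along the path has the numbers leaning its way: they put C3-C9 ahead, though not by enough on every measure for a firm call. The forecast that the path would run in one stage holds: along the path the bonds change in one stage.

What is left of the two ring bonds on the other side of the top? Along the computed path, 74% into the stretch of the path in which the bonds change, the electronic energy at B3LYP-D3(BJ)/def2-SVP in the gas phase stands at 46.7 kcal/mol above the minimum at the reactant end of the path; C3-C9 is 2.51 Å long (bond order 0.14), O6-C8 is 1.82 Å long (0.34).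

At 74% of that stretch the path is not yet at its end: the energy there lies 24.2 kcal/mol above the minimum at the product end of the path. The calculation gives a 22.5 kcal/mol reaction energy in electronic energy between the minima at the two ends of the path at B3LYP-D3(BJ)/def2-SVP in the gas phase.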